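Which bonds change in this step, and what barrier does it have? In `CS[C:1](=[S:2])[O:8][C@@H:9](C(C)(C)C)[CH3:4]>>CS[C:1]([SH:2])=[O:8].CC(C)(C)[CH:9]=[CH2:4]`, a methylsulfanyl group sits on C1, a tert-butyl group and one hydrogen sit on C9, and three hydrogens, H4 among them, sit on C4. The step drawn here, read from left to right, is a Chugaev elimination. The reactant is a single molecule. Besides its methylsulfanyl group, C1 carries a double bond to the sulfur S2 and a single bond to the oxygen O8. O8 links C1 to C9. C9 is a stereocentre as drawn: it bears O8, the tert-butyl group, C4 and one hydrogen. The carbon of the tert-butyl group joined to C9 bears no hydrogen, and C4 is the one neighbouring carbon of C9 that does. H4 passes from C4 to S2: H4-C4 breaks and H4-S2 forms. C9-O8 breaks as well, and the single molecule becomes two. At the saddle point the reacting atoms form a ring of six atoms: S2, C1, O8, C9, C4 and H4. On the product side stands `CS[C:1](=[O:8])[SH:2]`, in which O8-C1 rises to a double bond and C1-S2 drops to a single bond; S2 now bears the former H4, and C1 keeps its methylsulfanyl group. Beside it stands `[CH2:4]=[CH:9]C(C)(C)C`, in which C4-C9 rises to a double bond; C9 now bears the tert-butyl group and one hydrogen, and C4 bears two hydrogens. Gas phase, electronic energies, barriers from the reactant at its lowest located minimum; the geometries come from B3LYP-D3(BJ)/def2-SVP. From B3LYP/def2-SVP to B3LYP-D3(BJ)/def2-SVP this step's barrier goes from 31.5 kcal/mol to 31.3 kcal/mol: by -0.2 kcal/mol. In its class, 94 steps computed alike, the same change comes to -0.5 kcal/mol in the median and to between -1.6 kcal/mol and +0.8 kcal/mol in eight of ten: this step lies inside that span. The class's median move, -0.5 kcal/mol, is small: what counts on a next step of this class computed alike is the allowance: the barrier at B3LYP/def2-SVP with the median added came within 1.3 kcal/mol of the barrier at B3LYP-D3(BJ)/def2-SVP in eight of ten or more of these steps. This step's own sum, 31.0 kcal/mol, misses its barrier at B3LYP-D3(BJ)/def2-SVP by 0.3 kcal/mol: within the allowance; without the median added the miss is 0.2 kcal/mol; this step is one of the 94 steps counted.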